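Let us put the step on the board, `CC(=O)/[CH:3]=[CH:8]/[CH:2]=[CH2:6].CC/[CH:1]=[N:4]/C>>CC[C@@H:1]1[CH2:6][CH:2]=[CH:8][C@H:3](C(C)=O)[N:4]1C`, and name the bonds. C6-C1 forms and C3-N4 forms. Around the ring the drawn double bonds shift: C6-C2 drops to a single bond, C8-C3 drops to a single bond, C1-N4 drops to a single bond, and C2-C8 rises to a double bond. The product carries a six-membered ring of C1, C6, C2, C8, C3 and N4.

The step drawn here, read from left to right, is a hetero-Diels-Alder reaction of a diene with a heterodienophile.

We are looking at one saddle point, endo, with the acetyl carbonyl group s-trans to the C3-C8 double bond and the reacting atoms in a ring of six. What do we mean when we speak of its barrier? Which kind of energy do we quote, and from which zero do we count?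

We need a convention on the board before any energy goes up. For this discussion, unless the sentence names something else, read every energy as electronic energy at ωB97M-V/def2-TZVP on geometries from B3LYP-D3(BJ)/def2-SVP in the gas phase and every barrier as measured from the separated molecules. On that footing the saddle point has a barrier that comes to 25.9 kcal/mol in electronic energy above the separated molecules at ωB97M-V/def2-TZVP//B3LYP-D3(BJ)/def2-SVP in the gas phase.

Now we walk through the kinds of energy, one at a time, keeping the same zero. Zero-point energy comes first, and with it we write a barrier that comes to 28.2 kcal/mol in electronic energy with zero-point energy above the separated molecules at ωB97M-V/def2-TZVP//B3LYP-D3(BJ)/def2-SVP in the gas phase. The enthalpy of activation is the enthalpy of the saddle point minus that of the starting point, vibrations and thermal motion included. For this step the calculation has a barrier that comes to 27.0 kcal/mol in enthalpy above the separated molecules at ωB97M-V/def2-TZVP//B3LYP-D3(BJ)/def2-SVP in the gas phase. Free energy comes next, and the harmonic treatment yields a barrier that comes to 42.4 kcal/mol in free energy (harmonic, 1 atm) above the separated molecules at ωB97M-V/def2-TZVP//B3LYP-D3(BJ)/def2-SVP in the gas phase. The low modes get a treatment of their own, and with it we write a barrier that comes to 42.8 kcal/mol in free energy (low modes after Grimme, 1 atm) above the separated molecules at ωB97M-V/def2-TZVP//B3LYP-D3(BJ)/def2-SVP in the gas phase. The standard state is the remaining thing to vary: the harmonic treatment yields a barrier that comes to 40.5 kcal/mol in free energy (harmonic, 1 M) above the separated molecules at ωB97M-V/def2-TZVP//B3LYP-D3(BJ)/def2-SVP in the gas phase, and the low-mode treatment yields a barrier that comes to 40.9 kcal/mol in free energy (low modes after Grimme, 1 M) above the separated molecules at ωB97M-V/def2-TZVP//B3LYP-D3(BJ)/def2-SVP in the gas phase.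

Now for the zero itself. The two partners form a complex, and that minimum at the reactant end of the path is a starting point of its own. The same saddle point then carries a barrier that comes to 28.0 kcal/mol in electronic energy above the complex of the two partners at ωB97M-V/def2-TZVP//B3LYP-D3(BJ)/def2-SVP in the gas phase. Its free-energy companion is a barrier that comes to 32.2 kcal/mol in free energy (low modes after Grimme, 1 atm) above the complex of the two partners at ωB97M-V/def2-TZVP//B3LYP-D3(BJ)/def2-SVP in the gas phase.

How far apart do the two zeros lie? Counted from the complex of the two partners the barrier in electronic energy at B3LYP-D3(BJ)/def2-SVP in the gas phase is 3.2 kcal/mol higher than counted from the separated molecules. One caution: in a basis of this size each partner borrows the other's basis functions once the two are close, which lowers the complex and the transition state by a few kcal/mol against the separated molecules (basis-set superposition).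

Where does the step lead? The path ends with a -23.3 kcal/mol reaction energy in electronic energy between the minima at the two ends of the path at ωB97M-V/def2-TZVP//B3LYP-D3(BJ)/def2-SVP in the gas phase. The same path carries a -21.3 kcal/mol reaction energy in electronic energy between the minima at the two ends of the path at B3LYP-D3(BJ)/def2-SVP in the gas phase.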